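The trifluoromethyl member: `COC(=O)[N-:4][N+:2](C)=[CH2:1].FC(F)(F)[C:9]#[CH:7]>>COC(=O)[N:4]1[N:2](C)[CH2:1][CH:7]=[C:9]1C(F)(F)F`. The methyl member: `COC(=O)[N-:4][N+:2](C)=[CH2:1].C[C:9]#[CH:7]>>COC(=O)[N:4]1[N:2](C)[CH2:1][CH:7]=[C:9]1C`. The two reactions drawn here belong to one class: read from left to right, each is a 1,3-dipolar cycloaddition of an azomethine imine to an alkyne.

One group separates them: the substituent on C9 of the alkyne, a trifluoromethyl group in the trifluoromethyl member and a methyl group in the methyl member. The azomethine imine is the same molecule in both. It is a three-atom chain of C1, N2 and N4, with a formal plus charge on N2 and a formal minus charge on N4. C1 is a methylene end double-bonded to N2, N2 carries a methyl group, and N4 carries a methoxycarbonyl group. The alkyne is trifluoropropyne in the trifluoromethyl member and propyne in the methyl member; in each, C7 is the terminal carbon and bears hydrogen. In both members two bonds form, C1-C7 and N4-C9. No bond breaks as drawn: C1-N2 drops to a single bond, and C7-C9 drops to a double bond. The changed group sits directly on C9, an atom that gains a bond, and stays outside the new ring. Each product is an uncharged five-membered ring of N4, N2, C1, C7 and C9, with the two nitrogens still bonded to each other and the ring double bond between C7 and C9.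

For either member a barrier is the height above the separated molecules; each structure is the one optimised at B3LYP-D3(BJ)/def2-SVP, whatever the level of its energy; the numbers compared are electronic energies in the gas phase; gaps of 1.0 kcal/mol or less are left uncalled. For the trifluoromethyl member the barrier at M06-2X/def2-TZVP is 5.6 kcal/mol, for the methyl member it is 8.2 kcal/mol; the trifluoromethyl member's is the lower by 2.6 kcal/mol. The trifluoromethyl member comes to a barrier of 4.5 kcal/mol at ωB97M-V/def2-TZVP, the methyl member to one of 7.0 kcal/mol; the trifluoromethyl member's is the lower by 2.5 kcal/mol. The trifluoromethyl member's barrier moves by -1.1 kcal/mol from M06-2X/def2-TZVP to ωB97M-V/def2-TZVP, the methyl member's by -1.2 kcal/mol; taken as the methyl member's barrier less the trifluoromethyl member's, the gap is +2.6 kcal/mol at M06-2X/def2-TZVP and +2.5 kcal/mol at ωB97M-V/def2-TZVP, a move of 0.1 kcal/mol. With 158 pairs of 167 reactions of this class counted, a barrier's move has a median size of 1.0 kcal/mol, a gap's move one of 0.2 kcal/mol, and eight of ten gaps move by no more than 0.3 kcal/mol; the order that is called at M06-2X/def2-TZVP, in 119 pairs, stands at ωB97M-V/def2-TZVP in 119, is turned round in none and is too close to call in none; this pair is among those counted. With a further pair of the class in view, the gap at M06-2X/def2-TZVP stands for the gap at ωB97M-V/def2-TZVP, give or take 0.3 kcal/mol in eight cases of ten; the barriers themselves move at least twice as far: 1.0 kcal/mol in the median against 0.2 kcal/mol; how true either level is lies outside these numbers. Worked on this pair: a move of 0.1 kcal/mol, within the allowance of 0.3 kcal/mol; and the order stands: the lower barrier is the trifluoromethyl member's at M06-2X/def2-TZVP and at ωB97M-V/def2-TZVP.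

How often such an estimate holds was counted on some computed cases of the class; for further cases it may hold less often.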